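As drawn, the diene `[CH2:6]=[CH:2][C:1](=[CH2:9])Br` carries a bromine atom on the inner carbon C1, while its two methylene ends, C6 and C9, bear only hydrogen. The second molecule, `N#C/[CH:7]=[CH:4]/Cl`, has a cyano group on C7 and a chlorine atom on C4, placed trans across their double bond. The new bonds C6-C7 and C9-C4 form and close the cyclohexene `N#C[C@H:7]1[CH2:6][CH:2]=[C:1](Br)[CH2:9][C@@H:4]1Cl`. In the drawn structures C6-C2, C1-C9 and C7-C4 each drop to a single bond, and C2-C1 rises to a double bond. The reacting atoms form a ring of six atoms at the transition state, whose shape is exo.

Seeing only the structures, the forecaster reasoned that the cyano group would pull electron density from the alkene and make it reactive. The chlorine was expected to add no real help and to pose no block. The forecaster thought that the bromine on the diene would take away some density and push the barrier upward against the parent diene. The barrier should then lie where cycloadditions of medium reactivity lie. On the energy of reaction, the forecaster argued that two pi bonds would be exchanged for two sigma bonds, so that the step should release much energy. It reasoned that only the lost conjugation of the cyano group with the alkene could take something away from that.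

A convention comes before any energy: barriers are counted from the separated molecules; unless something else is named they are given in electronic energy, in the gas phase, at ωB97M-V/def2-TZVP//B3LYP-D3(BJ)/def2-SVP. For this saddle point the calculation gives a barrier of 20.3 kcal/mol in electronic energy above the separated molecules at ωB97M-V/def2-TZVP//B3LYP-D3(BJ)/def2-SVP in the gas phase. On the height of the step, the blind forecast of 21.0 kcal/mol for the barrier in electronic energy above the separated molecules at ωB97M-V/def2-TZVP//B3LYP-D3(BJ)/def2-SVP in the gas phase lies 0.7 kcal/mol over the calculated value and counts as a hit. The product side is described by a reaction energy in electronic energy between the separate, relaxed molecules of the two sides at ωB97M-V/def2-TZVP//B3LYP-D3(BJ)/def2-SVP in the gas phase that comes to -50.0 kcal/mol. The blind forecast of -38.0 kcal/mol for the reaction energy in electronic energy between the separate, relaxed molecules of the two sides at ωB97M-V/def2-TZVP//B3LYP-D3(BJ)/def2-SVP in the gas phase lies 12.0 kcal/mol over the calculated value.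

The same saddle point carries other numbers once the level of theory is varied: on the geometries optimised at B3LYP-D3(BJ)/def2-SVP, the saddle point's and those of the minima on both sides, the barrier in electronic energy above the separated molecules in the gas phase comes to 13.8 kcal/mol at B3LYP-D3(BJ)/def2-SVP, 13.3 kcal/mol at B3LYP-D3(BJ)/6-31G(d), 12.0 kcal/mol at PBE0-D3(BJ)/def2-SVP, 14.6 kcal/mol at PBE0-D3(BJ)/def2-TZVP and 20.3 kcal/mol at ωB97M-V/def2-TZVP. Set against the geometry's own level, going from B3LYP-D3(BJ)/def2-SVP to B3LYP-D3(BJ)/6-31G(d)//B3LYP-D3(BJ)/def2-SVP, in electronic energy in the gas phase, moves the barrier, counted from the separated molecules, by 0.4 kcal/mol, which counts as about the same. With the other functional in the same basis, going from B3LYP-D3(BJ)/def2-SVP to PBE0-D3(BJ)/def2-SVP//B3LYP-D3(BJ)/def2-SVP, in electronic energy in the gas phase, lowers the barrier, counted from the separated molecules, by 1.7 kcal/mol. In the triple-zeta basis, going from B3LYP-D3(BJ)/def2-SVP to PBE0-D3(BJ)/def2-TZVP//B3LYP-D3(BJ)/def2-SVP, in electronic energy in the gas phase, moves the barrier, counted from the separated molecules, by 0.8 kcal/mol, which counts as about the same.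

The medium is varied next. For acetonitrile, going from the gas phase to a conductor-like polarizable continuum model of acetonitrile at B3LYP-D3(BJ)/def2-SVP, in electronic energy, moves the barrier, counted from the separated molecules, by 0.1 kcal/mol, which counts as about the same. Toluene was treated with two continuum models: going from the gas phase to a conductor-like polarizable continuum model of toluene at B3LYP-D3(BJ)/def2-SVP, in electronic energy, moves the barrier, counted from the separated molecules, by 0.1 kcal/mol, which counts as about the same, and going from the gas phase to the SMD (solvation model based on density) continuum model of toluene at B3LYP-D3(BJ)/def2-SVP, in electronic energy, moves the barrier, counted from the separated molecules, by 0.2 kcal/mol, which counts as about the same.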